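`CC(=O)[N-:9]/[N+:6](C)=[N:8]/C(F)(F)F.FC(F)(F)[C:7]#[CH:4]`

Exam question: how far along its path does the saddle point of this step lie, how does that go with the reaction energy, and does this step go with its class?

The ring of reacting atoms at the saddle point has five members, N9, N6, N8, C4 and C7, three from one molecule and two from the other, and the step as drawn is `CC(=O)[N-:9]/[N+:6](C)=[N:8]/C(F)(F)F.FC(F)(F)[C:7]#[CH:4]>>CC(=O)[N:9]1[N:6](C)[N:8](C(F)(F)F)[CH:4]=[C:7]1C(F)(F)F`. The step drawn here, read from left to right, is a 1,3-dipolar cycloaddition of an azimine to an alkyne.

The azimine is `CC(=O)[N-:9]/[N+:6](C)=[N:8]/C(F)(F)F`. Its three nitrogen atoms form a chain with N6 in the middle. N9, at one end of that chain, bears the formal negative charge and an acetyl group, whose carbonyl carbon is bonded directly to N9. N6 bears the formal positive charge and a methyl group; it is joined to N9 by a single bond and to N8 by a double bond. N8, at the other end of the chain, bears a trifluoromethyl group. The alkyne is `[CH:4]#[C:7]C(F)(F)F`. Its triple bond joins C4 and C7. C4 bears one hydrogen atom, and C7 bears a second trifluoromethyl group.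

Two bonds form, each joining an end of the nitrogen chain to an end of the triple bond. N8-C4 forms, which links the nitrogen bearing a trifluoromethyl group to the carbon bearing hydrogen. N9-C7 forms, which links the nitrogen bearing the acetyl group to the carbon bearing a trifluoromethyl group. N8-N6 drops to a single bond, and C4-C7 drops to a double bond. N9 and N6 are joined by a single bond on both sides as drawn.

The product is `CC(=O)[N:9]1[C:7](C(F)(F)F)=[CH:4][N:8](C(F)(F)F)[N:6]1C`, drawn with no formal charges. In its ring, the acetyl group on N9 stands next to the trifluoromethyl group on C7 and next to the methyl group on N6. That methyl group in turn stands next to the trifluoromethyl group on N8, and C4, still bearing its hydrogen atom, lies between N8 and C7.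

Energies are electronic, at B3LYP-D3(BJ)/def2-SVP in the gas phase, counted from the complex of the two partners; how far a bond has come means the share made of its change in Wiberg bond order between the path's two ends. 14.9 kcal/mol is the barrier, -57.1 kcal/mol the reaction energy. The saddle point in numbers: N8-C4 2.07 Å (bond order 0.36) and N9-C7 2.29 Å (bond order 0.26). The 158 steps of its class, computed alike, have a median of 30% for how far the two forming bonds have come at the saddle point, and eight of ten lie between 28% and 32%; here it is 29% on the mean: this step lies at the lower edge of that span, within a point of its end. These steps split at their median reaction energy, -51.5 kcal/mol: the more downhill half has its saddle points at a median of 29%, the other half at 30%: within a point of each other: in this class the two halves do not part; this step is of the more downhill half. The 87 classes computed alike, cut in three by their median reaction energies: in the most downhill third (-107.9 kcal/mol to -31.5 kcal/mol) the classes' saddle points lie at a median of 27%, in the middle third at 39%, in the third at the uphill end (-9.5 kcal/mol to +39.7 kcal/mol) at 51%; this step's class, at -51.5 kcal/mol, is of the first third; for related steps textbooks know this direction, the more downhill the earlier the saddle point, as the Hammond postulate. Within 2 points of the median of this step's class: there lie eight of ten or more of its steps, and so much a next step of the class has to allow for.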